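The forecaster could see the drawn structures, the list of bonds that change, and the method to be used; it could see no energy, no distance and no bond order. The starting material is `CNC(C#N)C#N`, labelled `N#C[CH:8]([C:2]#[N:3])[NH:9][CH3:1]`. A methyl group sits on the amine nitrogen N9, and N9 is bonded to C8, which carries two cyano groups. The products are `[CH2:1]=[NH:9]` and `N#C[CH:8]=[C:2]=[NH:3]`. To get there, N3-H1 forms, C1-H1 breaks and N9-C8 breaks. The atoms H1, C1, N9, C8, C2 and N3 make a ring of six in the transition state.

The forecaster reasoned that the two cyano groups on C8 would take up the electron density building there and should weaken the link to N9. It thought that N9 could push electrons toward C1 while the hydrogen leaves. The forecaster judged that cutting a bond to hydrogen and a carbon-nitrogen single bond in a neutral molecule would still be costly, and it expected a high barrier for that reason. The forecaster assumed that the step would cost energy overall, so it expected a transition state on the product side. It pictured the migrating hydrogen as somewhat closer to its destination N3, and it expected the link between N9 and C8 to be well stretched.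

Now the geometry. At the saddle point the calculation gives 1.31 Å for N3-H1 and 1.37 Å for C1-H1 and 2.16 Å for N9-C8 at the transition state. For reference, the starting geometry has a C1-H1 distance of 1.11 Å at the reactant end of the path and an N9-C8 distance of 1.45 Å. The vibration that carries the molecule over the top has a single imaginary frequency of 1333i cm-1. In that motion, C1-H1 makes up 53% of the stretching of the three forming and breaking bonds in the imaginary mode, and N3-H1 makes up 46% of the stretching of the three forming and breaking bonds in the imaginary mode.

How far along are the bonds? A word on definitions: the charges are IAO charges and the bond orders are of Wiberg's kind, in the IAO basis, at B3LYP-D3(BJ)/def2-SVP. The calculation finds that on average the three forming and breaking bonds stand at 58% of their change in bond order at the transition state. It also gives a synchronicity of 0.96 at the transition state, and the path has a single stage.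

What does the climb cost? On conventions, barriers are counted from the minimum at the reactant end of the path; unless something else is named they are given in electronic energy, in the gas phase, at ωB97M-V/def2-TZVP//B3LYP-D3(BJ)/def2-SVP. The calculation gives a barrier of 63.7 kcal/mol in electronic energy above the minimum at the reactant end of the path at ωB97M-V/def2-TZVP//B3LYP-D3(BJ)/def2-SVP in the gas phase. For the whole step it gives a reaction energy of 21.8 kcal/mol in electronic energy between the minima at the two ends of the path at ωB97M-V/def2-TZVP//B3LYP-D3(BJ)/def2-SVP in the gas phase.

That leaves the guesses, one by one. On the height of the climb, the blind forecast of 43.0 kcal/mol for the barrier in electronic energy above the minimum at the reactant end of the path at ωB97M-V/def2-TZVP//B3LYP-D3(BJ)/def2-SVP in the gas phase came out 20.7 kcal/mol too low. On where the saddle point lies along the path, the blind forecast that the transition state would be late does not hold: this is a central transition state. On the new bond to hydrogen, the blind forecast of 1.32 Å for N3-H1 at the transition state came out 0.01 Å too long, which counts as a hit. On the bond that lets the two fragments go, the forecast of 2.10 Å for N9-C8 came out 0.06 Å too short, which counts as a hit.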